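We have bonds to make and bonds to break, and the labelled reaction on the board names them: `C1=C[C@H]2[C@@H](C[C@@H]1C2)/[CH:8]=[N:1]/c1ccc(cc1)F.[C:3]1(=[CH:9]CCCC1)[N:7]1CCC[C@H]1[C:4](=O)[OH:11]>>c1cc([NH:1][C@H:8]([C@H]2[C@H]3C[C@@H](C2)C=C3)[C@H:9]2CCCC/[C:3]2=[N+:7]2/[C@@H](CCC2)[C:4]([O-:11])=O)ccc1F`. C8-C9 forms, N1-H11 forms, and H11-O11 breaks. C3-C9 falls to a single bond, N7-C3 rises to a double bond, and N1-C8 turns into a single bond. On the left H11 is bonded to O11 of the acid group; on the right it is bonded to N1, and the drawn product carries a positive charge on N7 and a negative charge on O11. The drawing shows an addition of a proline enamine to an imine.

Now the questions. How high is the barrier of this step? Which kind of energy do we quote it in, and from which zero do we count it?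

We need a convention: the measure is gas-phase electronic energy, from the isolated molecules, unless said otherwise. The structures and energies were produced by OrbMol v2 (a neural network potential). This step has a 2.8 kcal/mol barrier, in electronic energy, above the separated molecules. The barrier is that of a single initial conformer.

Now we trade electronic energy for free energy, with the low modes treated after Grimme. In that treatment each vibration's entropy lies between that of a harmonic oscillator and that of a free rotor, the softer the vibration the closer to the rotor, while zero-point energy and enthalpy stay harmonic. The barrier counted from the separated molecules climbs by 16.5 kcal/mol when free energy (low modes treated after Grimme, 298 K, 1 atm) takes the place of electronic energy. That brings us to a 19.3 kcal/mol barrier, in free energy, above the separated molecules.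

Do we count from the two molecules apart, or from the pair once they have come into contact at a minimum of their own? The electronic barrier is 11.1 kcal/mol higher from the partners' complex than from the isolated molecules. On the board that gives a 13.9 kcal/mol barrier, in electronic energy, above the two partners' complex. Beside it we write a 15.6 kcal/mol barrier, in free energy, above the partners' complex.

Where does this step lead? This step has a -4.0 kcal/mol reaction energy, in electronic energy, from one end of the path to the other (counted from the reactants' complex, not from the isolated molecules). The potential mimics ωB97M-V/def2-TZVPD. To match DFT on steps of this kind, the energy of the saddle point was lowered by three tenths of a kcal/mol. The electronic energies hold no zero-point energy, and a hydrogen moves in this step.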